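Which bonds have to be made and which broken, by their atom labels, in `C[C:6](=[O:3])[CH:2]=[C:5]=[O:4].C1C[C:8](=[O:7])CCO1>>C[C:6]1=[CH:2][C:5](=[O:4])[O:7][C:8]2(CCOCC2)[O:3]1`, and what sits at the reacting atoms? As drawn, from left to right, this step is a [4+2] cycloaddition of an alpha-oxoketene with a carbonyl compound to a 1,3-dioxin-4-one. Two bonds form, O3-C8 and C5-O7, and no bond breaks outright. O3-C6 drops to a single bond, C2-C5 drops to a single bond and C8-O7 drops to a single bond, while C6-C2 rises to a double bond. On the left, `C[C:6](=[O:3])[CH:2]=[C:5]=[O:4]` is the alpha-oxoketene: C5 is the ketene carbon, doubly bonded to O4 and to C2; C2 carries one hydrogen and joins C6; C6 is a ketone carbon, doubly bonded to O3 and bearing a methyl group. Its partner `[O:7]=[C:8]1CCOCC1` is the carbonyl compound, a six-membered ring with one ring oxygen and one ketone group. Its C8 carries O7 and two ring methylene groups, each of which leads through a further methylene group to the ring oxygen. On the right, `C[C:6]1=[CH:2][C:5](=[O:4])[O:7][C:8]2(CCOCC2)[O:3]1` has a new six-membered ring that shares one atom with the ring of the ketone. That shared atom is C8, which bears O3 and O7. C5 is now the carbon of an ester group, with O4 and O7 as its oxygens. Each reaction energy is taken between the separate, relaxed molecules of the two sides; the comparison is of electronic energies in the gas phase; only the level of the energy changes: the geometries are those of B3LYP-D3(BJ)/def2-SVP. This step's reaction energy reads -37.9 kcal/mol at B3LYP-D3(BJ)/def2-SVP and -29.6 kcal/mol at B3LYP-D3(BJ)/def2-TZVP: a shift of +8.3 kcal/mol. Within the class, over 473 counted steps, the median shift is +7.6 kcal/mol and eight of ten fall between +6.4 kcal/mol and +9.2 kcal/mol; among those counted, this step lies inside that span. With a further step of this class in hand, add 7.6 kcal/mol to its reaction energy at B3LYP-D3(BJ)/def2-SVP to estimate the one at B3LYP-D3(BJ)/def2-TZVP, give or take 1.6 kcal/mol, as far as that span reaches from the median; it is the shift's spread that the margin measures: how near either level comes to the true value is another matter. On this step: -37.9 kcal/mol plus 7.6 kcal/mol gives -30.3 kcal/mol; the value computed at B3LYP-D3(BJ)/def2-TZVP is -29.6 kcal/mol, 0.7 kcal/mol away, inside the margin. This step's reaction energy is better taken from ωB97M-V/def2-TZVP, which on the same geometries gives -36.2 kcal/mol.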